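In the step `COc1cccc([C@@H:4]([CH:5]=[CH2:7])[O:1][C:2](C(F)(F)F)=[NH:6])c1>>COc1cccc(/[CH:4]=[CH:5]\[CH2:7][NH:6][C:2](C(F)(F)F)=[O:1])c1`, C4 bears a hydrogen, an aryl ring with a methoxy group in the meta position, a vinyl group made up of C5 and C7, and O1. Next to O1 stands C2, which carries the trifluoromethyl group and a double bond to N6, and N6 holds one hydrogen. Comparing the two sides, N6-C7 forms and O1-C4 breaks. C2-O1 rises to a double bond and N6-C2 drops to a single bond; C4-C5 rises to a double bond and C5-C7 drops to a single bond. The step drawn here, read from left to right, is a [3,3]-sigmatropic rearrangement of an allylic imidate to an amide (the Overman type). The saddle point and the minima on both sides were optimised at B3LYP-D3(BJ)/def2-SVP in the gas phase, and at the saddle point the reacting atoms form a ring of six atoms in a chair shape. How high is the barrier, what is the reaction energy, and how far do the two numbers differ from level to level? For the energies of this step, unless the sentence names something else, read every energy as electronic energy at B3LYP-D3(BJ)/def2-SVP in the gas phase and every barrier as measured from the reactant at its lowest located minimum. The step has a 30.2 kcal/mol barrier in electronic energy above the reactant at its lowest located minimum at B3LYP-D3(BJ)/def2-SVP in the gas phase. As a whole it comes with a reaction energy that comes to -23.1 kcal/mol in electronic energy between the reactant and the product, each at its lowest located minimum at B3LYP-D3(BJ)/def2-SVP in the gas phase. Every other level below is a single point on those optimised structures, and each meets the same two questions.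

What happens to the numbers when only the basis set changes? This single point gives a 28.1 kcal/mol barrier in electronic energy above the reactant at its lowest located minimum at B3LYP-D3(BJ)/6-31G(d)//B3LYP-D3(BJ)/def2-SVP in the gas phase. The step then comes with a reaction energy that comes to -22.4 kcal/mol in electronic energy between the reactant and the product, each at its lowest located minimum at B3LYP-D3(BJ)/6-31G(d)//B3LYP-D3(BJ)/def2-SVP in the gas phase. Set against B3LYP-D3(BJ)/def2-SVP, B3LYP-D3(BJ)/6-31G(d)//B3LYP-D3(BJ)/def2-SVP lowers the barrier, counted from the reactant at its lowest located minimum, by 2.1 kcal/mol; both barriers are in electronic energy in the gas phase.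

What do the numbers become when that basis set stays and the dispersion term is taken away? The answer for the barrier is a 32.3 kcal/mol barrier in electronic energy above the reactant at its lowest located minimum at B3LYP/6-31G(d)//B3LYP-D3(BJ)/def2-SVP in the gas phase. For the step as a whole, the single point arrives at a reaction energy that comes to -21.2 kcal/mol in electronic energy between the reactant and the product, each at its lowest located minimum at B3LYP/6-31G(d)//B3LYP-D3(BJ)/def2-SVP in the gas phase. Set against B3LYP-D3(BJ)/def2-SVP, B3LYP/6-31G(d)//B3LYP-D3(BJ)/def2-SVP raises the barrier, counted from the reactant at its lowest located minimum, by 2.1 kcal/mol; both barriers are in electronic energy in the gas phase.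

Two levels remain, and each changes both functional and basis set. The first of them yields a 37.1 kcal/mol barrier in electronic energy above the reactant at its lowest located minimum at M06-2X/6-311+G(d,p)//B3LYP-D3(BJ)/def2-SVP in the gas phase. Here the step carries a reaction energy that comes to -18.6 kcal/mol in electronic energy between the reactant and the product, each at its lowest located minimum at M06-2X/6-311+G(d,p)//B3LYP-D3(BJ)/def2-SVP in the gas phase. Set against B3LYP-D3(BJ)/def2-SVP, M06-2X/6-311+G(d,p)//B3LYP-D3(BJ)/def2-SVP raises the barrier, counted from the reactant at its lowest located minimum, by 6.9 kcal/mol; both barriers are in electronic energy in the gas phase. The second of them yields a 33.9 kcal/mol barrier in electronic energy above the reactant at its lowest located minimum at PBE0-D3(BJ)/def2-TZVP//B3LYP-D3(BJ)/def2-SVP in the gas phase. The step there carries a reaction energy that comes to -21.3 kcal/mol in electronic energy between the reactant and the product, each at its lowest located minimum at PBE0-D3(BJ)/def2-TZVP//B3LYP-D3(BJ)/def2-SVP in the gas phase. Set against B3LYP-D3(BJ)/def2-SVP, PBE0-D3(BJ)/def2-TZVP//B3LYP-D3(BJ)/def2-SVP raises the barrier, counted from the reactant at its lowest located minimum, by 3.7 kcal/mol; both barriers are in electronic energy in the gas phase.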